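Which bonds have to be made and which have to be broken in `COC/[CH:6]=[O+:1]/[BH3-:4]>>COC[CH2:6][O:1][BH2:4]`?

The step drawn here, read from left to right, is a hydride shift from boron to carbon in the Lewis adduct of a borane and a carbonyl compound.

Let us take the bonds one at a time, using the labels in the drawing. One bond has to be made, H4-C6, and one has to be broken, B4-H4. The hydrogen H4 is bound to boron B4 on the left and to carbon C6 on the right. A third bond, C6-O1, drops to a single bond: it is drawn double on the left and single on the right. B4-O1 is drawn as a single bond on both sides.

Now for the molecule on the left. It is one molecule, with the borane attached to the carbonyl oxygen through B4-O1. Boron B4 carries three hydrogens, H4 among them, and a formal negative charge. Oxygen O1 carries a formal positive charge and is joined to two atoms, B4 and C6. The two formal charges balance, and the adduct is neutral overall. Carbon C6 is the carbonyl carbon of an aldehyde: it bears one hydrogen, the double bond to O1, and a methylene group. That methylene group is bound to an ether oxygen, which carries a methyl group. None of the atoms in this chain has a label, and none of its bonds changes between the two sides.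

The product is also one molecule, and what is new in it is the H4-C6 bond. C6 now bears two hydrogens, the former H4 among them, along with O1 and the methylene group. O1 links C6 to B4 and bears no formal charge, and B4 bears two hydrogens and no formal charge.

In this class one molecule passes through the saddle point; level, geometries and harmonic frequencies: B3LYP-D3(BJ)/def2-SVP, gas phase; both barriers count from the reactant at its lowest located minimum.

Added here is the change in zero-point energy, the energy that a molecule's vibrations keep even at absolute zero.

A correction of -0.6 kcal/mol leads from 14.4 kcal/mol in electronic energy to 13.8 kcal/mol with zero-point energy.

Over 177 counted reactions of the class: a median of -0.9 kcal/mol, -1.2 kcal/mol to -0.7 kcal/mol for four in five.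

Taking 0.9 kcal/mol off the electronic barrier of each of these reactions gave the one with zero-point energy to within 0.3 kcal/mol in at least four cases in five: the margin to keep.

14.4 kcal/mol less 0.9 kcal/mol leaves 13.5 kcal/mol; computed: 13.8 kcal/mol; the gap, 0.3 kcal/mol, lies inside the margin.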